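Question: how high is the barrier for closing `[CH2:8]=[N:1]/[CH:7]=[CH:9]/OC` to `C=[N+]1[CH-][C@@H]1OC`, and how does that number move when the level of theory is changed on the same set of optimised geometries?

At the saddle point the reacting atoms N1, C7 and C9 form a ring of three atoms, and all bond changes happen in or next to it. In the reactant, written with labels as `CO/[CH:9]=[CH:7]/[N:1]=[CH2:8]`, N1 is bonded to C7 and carries the terminal methylene carbon C8 through a double bond. C7 is doubly bonded to C9, and C9 bears the methoxy group. N1 and C9 are both neighbours of C7 and have no bond to each other. The step makes that bond: C9-N1 forms. In the same step C9-C7 drops to a single bond. The product, `CO[C@@H:9]1[N+:1](=[CH2:8])[CH-:7]1`, is drawn with a positive formal charge on N1 and a negative formal charge on C7, and the methoxy-bearing C9 has become a stereocentre. The whole change is `CO/[CH:9]=[CH:7]/[N:1]=[CH2:8]>>CO[C@@H:9]1[N+:1](=[CH2:8])[CH-:7]1`.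

Two things are open. What does the climb to the saddle point cost, and where does the charge-separated product lie relative to the open chain? To fix the convention, what follows is electronic energy at B3LYP-D3(BJ)/def2-SVP in the gas phase wherever nothing else is named, with each barrier counted from the minimum at the reactant end of the path.

The geometry's own level comes before the others. The calculation finds a barrier of 56.4 kcal/mol in electronic energy above the minimum at the reactant end of the path at B3LYP-D3(BJ)/def2-SVP in the gas phase. For the product end it finds a 52.8 kcal/mol reaction energy in electronic energy between the minima at the two ends of the path at B3LYP-D3(BJ)/def2-SVP in the gas phase.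

What happens to the barrier at each other level, taken as single points? The level with the neighbouring name goes next: set against B3LYP-D3(BJ)/def2-SVP, B3LYP/def2-SVP//B3LYP-D3(BJ)/def2-SVP moves the barrier, counted from the minimum at the reactant end of the path, by 0.1 kcal/mol, which counts as about the same, both in electronic energy in the gas phase. Its product end shows a 53.3 kcal/mol reaction energy in electronic energy between the minima at the two ends of the path at B3LYP/def2-SVP//B3LYP-D3(BJ)/def2-SVP in the gas phase.

Next comes a level of another name, where set against B3LYP-D3(BJ)/def2-SVP, M06-2X/def2-TZVP//B3LYP-D3(BJ)/def2-SVP moves the barrier, counted from the minimum at the reactant end of the path, by 1.0 kcal/mol, which counts as about the same, both in electronic energy in the gas phase. The corresponding result for the two minima is a 52.1 kcal/mol reaction energy in electronic energy between the minima at the two ends of the path at M06-2X/def2-TZVP//B3LYP-D3(BJ)/def2-SVP in the gas phase.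

For the remaining level, set against B3LYP-D3(BJ)/def2-SVP, ωB97M-V/def2-TZVP//B3LYP-D3(BJ)/def2-SVP raises the barrier, counted from the minimum at the reactant end of the path, by 2.1 kcal/mol, both in electronic energy in the gas phase. The two ends of the path are separated there by a 55.0 kcal/mol reaction energy in electronic energy between the minima at the two ends of the path at ωB97M-V/def2-TZVP//B3LYP-D3(BJ)/def2-SVP in the gas phase.

Set side by side as the answer, on the geometries optimised at B3LYP-D3(BJ)/def2-SVP, the saddle point's and those of the minima on both sides, the barrier in electronic energy above the minimum at the reactant end of the path in the gas phase comes to 56.4 kcal/mol at B3LYP-D3(BJ)/def2-SVP, 56.3 kcal/mol at B3LYP/def2-SVP, 57.3 kcal/mol at M06-2X/def2-TZVP and 58.5 kcal/mol at ωB97M-V/def2-TZVP.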